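In `COC(=O)[C:2]#[N+:7][S-:1].CO[C:6]1=[CH:4]CCC1=O>>COC(=O)[C:2]1=[N:7][S:1][C@@H:4]2CCC(=O)[C@:6]12OC`, a methyl ester group sits on C2 of the nitrile sulfide, while in the cyclopentenone C6 carries a methoxy group and a ketone carbon, and C4 carries one hydrogen and a ring methylene group. The step drawn here, read from left to right, is a 1,3-dipolar cycloaddition of a nitrile sulfide to an alkene. The nitrile sulfide `COC(=O)[C:2]#[N+:7][S-:1]` is an open chain: the ester carbon is bonded to C2, a triple bond joins C2 to N7, and N7 is bonded to S1, with a formal positive charge on N7 and a formal negative charge on S1. The cyclopentenone `CO[C:6]1=[CH:4]CCC1=O` is a five-membered ring in which a double bond joins C6 to C4 and two methylene groups link C4 to the ketone carbon, which is bonded to C6. C2-C6 forms, joining the carbon with the ester group to the carbon with the methoxy group. S1-C4 forms, joining the sulfur to the carbon with the hydrogen. C6-C4 drops to a single bond. C2-N7 is drawn as a double bond in the product `COC(=O)[C:2]1=[N:7][S:1][C@@H:4]2CCC(=O)[C@:6]12OC`, which carries no formal charges. The new five-membered ring consists of C2, N7, S1, C4 and C6, and it shares the C6-C4 bond with the carbocycle, now a cyclopentanone. C4 and C6 are stereocentres in the product, with their configurations specified in the drawing. Every barrier here is an electronic energy at B3LYP-D3(BJ)/def2-SVP; no structure was relaxed in a solvent model: each such model acts on the gas-phase geometries as they are; the zero of every barrier is the separated molecules. For this step a barrier of 3.6 kcal/mol in the gas phase stands beside one of 6.1 kcal/mol in a conductor-like polarizable continuum model of toluene; that makes a shift of +2.5 kcal/mol. Looking at all 570 counted steps of this class, the median shift of the barrier is +1.4 kcal/mol; eight of ten lie between +0.9 kcal/mol and +2.3 kcal/mol; this step belongs to those counted and lies above that span. If a further step of this class is in question, add 1.4 kcal/mol to the value in the gas phase, and the result estimates that step's barrier in the conductor-like model of toluene; the margin on that is 0.9 kcal/mol (so far does the span reach from its median); the margin tells how well the one medium's barrier can stand in for the other's, nothing on the continuum model's accuracy; the margin of this class is larger than half of its median shift (0.9 kcal/mol against 1.4 kcal/mol): in eight of ten counted steps the barrier shifts the same way, by +0.9 kcal/mol at one end and +2.3 kcal/mol at the other. Taking this step as the case, 3.6 kcal/mol plus 1.4 kcal/mol is 5.0 kcal/mol, and the calculation in the conductor-like model of toluene has 6.1 kcal/mol, a distance of 1.1 kcal/mol, outside the margin; the barrier in the gas phase, left as it is, lies 2.5 kcal/mol from the value computed in the conductor-like model of toluene.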